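`Fc1cccc([N:8]=[N+:3]=[N-:7])c1.C[C:4]([N+](=O)[O-])=[CH2:2]`

Which bonds have to be made, and which lost, among N8, N3, N7, C2 and C4? Read them off the reaction as drawn: `Fc1cccc([N:8]=[N+:3]=[N-:7])c1.C[C:4]([N+](=O)[O-])=[CH2:2]>>C[C@:4]1([N+](=O)[O-])[N:7]=[N:3][N:8](c2cccc(F)c2)[CH2:2]1`. As drawn, from left to right, this step is a 1,3-dipolar cycloaddition of an azide to an alkene.

Take the left side. The azide `[N-:7]=[N+:3]=[N:8]c1cccc(F)c1` is a chain of three nitrogens, N8, N3 and N7, drawn with a formal positive charge on N3 and a formal negative charge on N7. N8 is the end that carries the benzene ring, and that ring has a fluorine meta to N8. The alkene `[CH2:2]=[C:4](C)[N+](=O)[O-]` has C2 as a methylene end, double-bonded to C4, and C4 carries a methyl group and a nitro group. What stands on the right? One molecule, `C[C@@:4]1([N+](=O)[O-])[CH2:2][N:8](c2cccc(F)c2)[N:3]=[N:7]1`, built on a ring of five atoms: N8, N3, N7, C4 and C2. Two bonds form: N8-C2 joins the nitrogen bearing the benzene ring to the methylene end, and N7-C4 joins the other terminal nitrogen to the carbon with the methyl and nitro groups. Which bonds are lost? None outright: every atom of both molecules stands in the product. C2-C4 drops to a single bond, and N8-N3 drops to a single bond. The formal charges on N3 and N7 are gone from the drawing. What do you find at the ring atoms now? N8 has three single bonds, to the benzene ring, N3 and C2. C4 has four different neighbours, and the product is drawn with one defined configuration at that carbon.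

Electronic energies in the gas phase are used throughout; the geometries come from B3LYP-D3(BJ)/def2-SVP and stay the same at both levels; reaction energies are differences between the separate, relaxed molecules of the two sides. At M06-2X/def2-TZVP this step's reaction energy is -26.1 kcal/mol; at ωB97M-V/def2-TZVP it is -29.7 kcal/mol: a shift of -3.6 kcal/mol. Over 636 counted steps of this class, the median shift is -3.4 kcal/mol and eight of ten fall between -4.0 kcal/mol and -2.8 kcal/mol; this step is among those counted and lies inside that span. Given a further step of the class, the estimate of the reaction energy at ωB97M-V/def2-TZVP is the value at M06-2X/def2-TZVP less 3.4 kcal/mol; the margin is 0.6 kcal/mol, that span's farthest reach from its median; the margin is on the shift between the two levels alone, not on how accurate either level is. Applied to this step, the rule turns -26.1 kcal/mol into -29.5 kcal/mol (less 3.4 kcal/mol); the calculation at ωB97M-V/def2-TZVP has -29.7 kcal/mol, a gap of 0.2 kcal/mol, inside the margin.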